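How high is the barrier when the thienyl ring moves from boron to palladium in this coupling step? Here is the step: `[Pd+:5](<-[OH:4][B-:1](O)([c:2]1sccc1)O)(<-[P:3](C1CCCCC1)(C1CCCCC1)C1CCCCC1)[c:6]1c(Nc2ccc(OC)cc2)nc(nc1)Nc1c[nH]nc1>>[Pd:5]([c:6]1cnc(Nc2c[nH]nc2)nc1Nc1ccc(cc1)OC)([c:2]1sccc1)(<-[OH:4][B:1](O)O)<-[P:3](C1CCCCC1)(C1CCCCC1)C1CCCCC1`. What happens here is the transmetalation of an aryl boronate to palladium. Palladium Pd5 holds the pyrimidine ring through C6 and the borate through its hydroxyl oxygen O4. The pyrimidine ring carries two amino links, one to a methoxyphenyl ring and one to a pyrazole ring. Pd5 carries tricyclohexylphosphine through P3. Boron B1 carries O4, two further hydroxyl groups and the thienyl ring. At the start C2 is bound to B1 and already reaches the fourth site on Pd5. The bond Pd5-C2 is completed, and C2-B1 is lost. The source of both energies and geometries is a neural network potential, OrbMol v2.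

The forecaster saw a cationic, T-shaped palladium already pre-organised in a ring with oxygen, boron and carbon, and judged that little reorganisation was needed. The carbon to boron bond of the tetrahedral borate seemed long and polarised, and the electron-rich thienyl ring seemed ready to donate to the electrophilic metal. The ipso carbon was pictured sliding from boron to palladium with its ring tilting, through an early to middling saddle point, while boron planarised into neutral boric acid still held through O4. The strained ring and the phosphine opposite the new bond were weighed against the well-prepared pairing of cation and anion, which led to a modest barrier. A clearly downhill step followed from the loss of charge separation and the new metal to aryl bond, tempered by boric acid staying only weakly attached. At the saddle point the forecaster placed the new bond only a little beyond its final length and the breaking bond moderately stretched.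

Gas-phase electronic energy is meant, measured from the starting form. The computation gives a climb of 8.1 kcal/mol to the saddle point. The path was traced from one initial conformer. On the barrier the forecaster named 9.0 kcal/mol, which is 0.9 kcal/mol too high. The step ends 7.4 kcal/mol below its start. The same profile gives 15.5 kcal/mol for the reverse step. The forecast of -17.0 kcal/mol for end minus start turned out 9.6 kcal/mol too low. The potential was trained to match ωB97M-V/def2-TZVPD. In the starting form Pd5-C2 is 2.32 Å, at the top of the barrier 2.10 Å, in the final form 2.03 Å. The forecast of 2.18 Å for the forming bond at the saddle point came out 0.08 Å too long. In the starting form C2-B1 is 1.66 Å, at the top of the barrier 2.05 Å. On the breaking bond at the saddle point the forecaster offered 1.88 Å, which is 0.17 Å too short. Around Pd5, C2 faces P3 and O4 faces C6 at the top of the barrier. The angle C6-Pd5-C2 is 100° in the starting form, 90° at the top of the barrier and 85° in the final form. Pd5-P3 moves from 2.26 Å through 2.34 Å at the top of the barrier to 2.39 Å, and Pd5-O4 runs from 2.16 Å in the starting form to 2.19 Å at the top of the barrier. At the top of the barrier B1-O4 reads 1.47 Å; it is 1.54 Å in the starting form and 1.39 Å in the final form. Just this one step of the cycle was calculated.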